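`CN(CCN(C)C)C[C@H]1[C@H]([CH2:4][N:1]([C:7]([c:6]2cc(c(c[cH:2]2)F)Cl)=[O:3])[CH2:5]1)CO`
`FC(F)(F)[C:8](=[O:12])[N:10]1[CH2:11]COc2c(cc(-c3ccc(c(c3)Cl)OC)cc2[CH2:9]1)OC`

Start with the bond that turns: a carbonyl carbon joined to a ring nitrogen. You meet it as C7-N1 in `CN(CCN(C)C)C[C@H]1[C@H]([CH2:4][N:1]([C:7]([c:6]2cc(c(c[cH:2]2)F)Cl)=[O:3])[CH2:5]1)CO`, compound P, and as C8-N10 in `FC(F)(F)[C:8](=[O:12])[N:10]1[CH2:11]COc2c(cc(-c3ccc(c(c3)Cl)OC)cc2[CH2:9]1)OC`, compound Q. What do the two share? Each shows a rotation about the carbon-nitrogen bond of a tertiary amide. In both drawings the nitrogen holds the carbonyl carbon and two ring methylene carbons: C4 and C5 in compound P, C9 and C11 in compound Q. Now look at what differs. Compound P has its nitrogen in a five-membered ring, and one ring carbon there carries a hydroxymethyl group while its neighbour carries an amine chain. Its carbonyl carbon bears a benzene ring with a chlorine and a fluorine. Compound Q has its nitrogen in a seven-membered ring that also holds an oxygen and is fused to a benzene ring, with C9 attached to that benzene ring. Its carbonyl carbon bears a trifluoromethyl group. The neural network potential OrbMol v2 gave energies and coordinates.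

Take compound P first. Where do the ring carbons go? Before the turn C4 of compound P stands on the side of O3, and after the turn C5 does. At the saddle point C4 and C5 of compound P straddle the carbonyl plane and lean toward O3. Before the turn the dihedral angle O3-C7-N1-C5 of compound P is about 160°, at the saddle point 64°, after the turn about 5°. The torsion O3-C7-N1-C4 of compound P is about 0° before the turn, -59° in the transition state and about -165° after the turn. What does the turning bond itself do? C7-N1 of compound P moves from 1.36 Å through 1.43 Å at the saddle to 1.35 Å. And the nitrogen? The sum of the three bond angles at N1 of compound P goes from 356° before the turn to about 335° at the transition state and to 359° after the turn. Now follow the neighbours of the carbonyl carbon. C7-C6 of compound P goes from 1.50 Å before the turn to 1.49 Å in the transition state and to 1.50 Å after the turn, and C7-O3 of compound P goes from 1.22 Å before the turn to 1.21 Å in the transition state and to 1.22 Å after the turn. Does the benzene ring stay put? The group joined through C7-C6 of compound P turns as well. At the transition state the departure from flat about C7-C6 of compound P comes to about 0°; it is about 35° before the turn and about 45° after the turn. The potential was built to copy ωB97M-V/def2-TZVPD.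

Now turn to compound Q, and watch its two methylene carbons. C9 and C11 of compound Q trade places: C9 is on the side of O12 before the turn, C11 after the turn. What about its turning bond? At the saddle point C8-N10 of compound Q comes to 1.42 Å; it is 1.35 Å before the turn and 1.35 Å after the turn.

You can read the energies next. Values are gas-phase electronic energy, measured from the starting form. The computation finds a barrier of 13.7 kcal/mol for compound P and a barrier of 18.7 kcal/mol for compound Q. One starting conformer of each molecule was followed. How do the two ends of each turn compare? End minus start of compound P comes to 0.1 kcal/mol, and the two count as level, and the end minus the start of compound Q is 0.9 kcal/mol, too little to call one the lower. Each molecule has one located transition state here, and more may exist. How do the two barriers compare? From compound P to compound Q the barrier goes up by 5.0 kcal/mol. Set the two drawings side by side once again: a five-membered ring with a benzene ring on the carbonyl, and a seven-membered ring with a trifluoromethyl group there. These are different molecules, so a gap in barrier need not come from the axis alone.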